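The forecaster pictured a four-centre exchange as soon as it saw the two structures on our board. Let us draw what stands there, slowly. Partner A is `N[CH:7]=[O:4]`, which bears O4 and C7, and partner B is `C[N:9](O)[C:5](N)=O`, which bears C5 and N9. N9 carries a methyl group and a hydroxyl group, and it is joined to C5. C5 also carries an amino group and a doubly bonded oxygen. C7 carries a hydrogen and an amino group, and it is doubly bonded to O4. On the way to the product N9-C5 breaks, C5-O4 forms, N9-C7 forms, and C7-O4 drops to a single bond. The reacting atoms N9, C5, O4 and C7 make a ring of four at the transition state.

Now let us follow the forecaster's reasoning. It reasoned that the lone pairs would have to approach the electrophilic carbons at awkward angles. It argued that nothing charged or acid-catalysed would be on hand to help. The forecaster thought that the hydroxyl and methyl groups would leave the lone pair on N9 less delocalised than in an ordinary amide, and it expected N9-C5 to stretch more easily and N9 to be a better nucleophile toward C7. The forecaster judged O4 a weak nucleophile, and it expected C5 to be activated by its own carbonyl and, mistakenly, by its amino group, which is in fact a π donor that makes C5 less electrophilic. C7 was thought to be an accessible electrophile. The forecaster assumed that the two sides of the reaction would be of similar total stability, and it concluded that the transition state should be central, with the new bonds partly formed and the old one partly broken. The forecaster inferred from all this a figure for the barrier, a distance for the forming C5-O4 and a distance for the breaking N9-C5.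

Now we turn to the calculation, and we begin by fixing the ground we stand on: barriers are counted from the complex of the two partners; unless something else is named they are given in electronic energy, in the gas phase, at ωB97M-V/def2-TZVP//B3LYP-D3(BJ)/def2-SVP. Take first the cost of bringing each partner into its shape at the transition state, and the interaction between the two once they are so shaped. The 20.6 kcal/mol of electronic energy to distort partner A, the 31.5 kcal/mol of electronic energy to distort partner B and the electronic interaction energy of -19.4 kcal/mol between them add up to the barrier of 32.7 kcal/mol in electronic energy above the separated molecules at B3LYP-D3(BJ)/def2-SVP in the gas phase. Next comes the climb from our own starting point, where the calculation gives a 40.4 kcal/mol barrier in electronic energy above the complex of the two partners at ωB97M-V/def2-TZVP//B3LYP-D3(BJ)/def2-SVP in the gas phase. The blind forecast of 42.0 kcal/mol for the barrier in electronic energy above the complex of the two partners at ωB97M-V/def2-TZVP//B3LYP-D3(BJ)/def2-SVP in the gas phase came out 1.6 kcal/mol too high, which counts as a hit.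

We look at the frontier orbitals of the pair. The gap from the HOMO of partner B to the LUMO of partner A at B3LYP-D3(BJ)/def2-SVP, 6.8 eV, is smaller than the gap from the HOMO of partner A to the LUMO of partner B at B3LYP-D3(BJ)/def2-SVP, 7.7 eV. The next quantities need a convention of their own: the bond orders are of Wiberg's kind, in the IAO basis and the charges are IAO charges, at B3LYP-D3(BJ)/def2-SVP. Partner A has taken up 0.17 e of charge at the transition state, and partner B has given up 0.17 e of charge at the transition state.

Let us walk around the ring, beginning with the old bond. We start from N9-C5 measuring 1.38 Å at the reactant end of the path, and the optimised structure then has N9-C5 measuring 1.59 Å at the transition state. The forecast of 2.00 Å for N9-C5 came out 0.41 Å too long. On the next side of the ring the computed geometry has C5-O4 measuring 1.88 Å, and the path carries on to C5-O4 measuring 1.33 Å at the product end of the path. The blind forecast of 1.85 Å for C5-O4 at the transition state came out 0.03 Å too short, which counts as a hit. The remaining new bond comes out with N9-C7 measuring 1.74 Å, and the path carries it on to N9-C7 measuring 1.43 Å at the product end of the path.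

How far has each bond come? The ring shows N9-C7 with a bond order of 0.58 at the transition state, C5-O4 with a bond order of 0.36 and N9-C5 with a bond order of 0.74. Beside them stands C7-O4 with a bond order of 1.17. In terms of progress, N9-C7 has made 54% of its change in bond order, C5-O4 has made 33% of its change in bond order and N9-C5 has made 34% of its change in bond order. On average the three forming and breaking bonds stand at 40% of their change in bond order. The blind forecast that the transition state would be central holds: this is a central transition state.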